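`O=C1CC[N+:1](=[CH2:2])[N-:6]1.CCC[CH:7]=[CH2:9]>>CCC[C@H:7]1[CH2:2][N:1]2CCC(=O)[N:6]2[CH2:9]1`

`O=C1CC[N+:1](=[CH2:2])[N-:6]1.CC(C)O[CH:7]=[CH2:9]>>CC(C)O[C@@H:7]1[CH2:2][N:1]2CCC(=O)[N:6]2[CH2:9]1`

As drawn, from left to right, either reaction is a 1,3-dipolar cycloaddition of an azomethine imine to an alkene.

The propyl member and the isopropoxy member differ in one group, the substituent on C7 of the alkene: a propyl group in the propyl member and an isopropoxy group, bound to C7 through its oxygen, in the isopropoxy member. The azomethine imine is the same molecule in both. It is built on a five-membered ring holding both nitrogens, two methylene carbons and a carbonyl carbon. The carbonyl carbon is bound to N6, which bears a formal negative charge. N1 bears a formal positive charge and a double bond to the exocyclic methylene carbon C2. In the alkene, C7 carries one hydrogen and the varied group and is double-bonded to the terminal methylene carbon C9. In both reactions, C2-C7 forms and N6-C9 forms. C2-N1 drops to a single bond, and C7-C9 drops to a single bond. The varied group thus sits directly on an atom that gains a bond. Each product is a neutral bicycle of two five-membered rings that share the bond between the two nitrogens, with the propyl or isopropoxy group on C7.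

Both members' barriers are counted from the separated molecules; the barriers are given in electronic energy, in the gas phase; which barrier is the lower is said only for gaps over 1.0 kcal/mol; one set of geometries, from B3LYP-D3(BJ)/def2-SVP, serves both levels. The members are compared by their endo transition states, and the exo ones are left out.

For the propyl member the barrier at B3LYP-D3(BJ)/def2-SVP is 7.2 kcal/mol, for the isopropoxy member it is 9.5 kcal/mol; the gap is 2.3 kcal/mol, and the lower barrier is the propyl member's.

The propyl member's barrier stands at 11.5 kcal/mol and the isopropoxy member's at 14.5 kcal/mol at B3LYP-D3(BJ)/def2-TZVP: the two lie 3.0 kcal/mol apart, and the propyl member has the lower barrier.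

Going from B3LYP-D3(BJ)/def2-SVP to B3LYP-D3(BJ)/def2-TZVP, the barrier of the propyl member moves by +4.3 kcal/mol, that of the isopropoxy member by +5.0 kcal/mol; the isopropoxy member's barrier less the propyl member's makes a gap of +2.3 kcal/mol before the change and of +3.0 kcal/mol after, a move of 0.7 kcal/mol.

Taking the counted pairs of the class together, 66 pairs of 96 reactions, a single barrier moves by a median of 4.6 kcal/mol, the gap of a pair by a median of 0.4 kcal/mol, signs left aside; eight of ten gaps stay within 0.7 kcal/mol; counted over the 42 pairs whose gap is called at B3LYP-D3(BJ)/def2-SVP: the same order at B3LYP-D3(BJ)/def2-TZVP in 38, the other order in none, too close to call in 4; the count takes in this pair too.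

As for a further pair of this class, take the gap at B3LYP-D3(BJ)/def2-SVP as the estimate of the gap at B3LYP-D3(BJ)/def2-TZVP, usually to within 0.7 kcal/mol; a barrier by itself moves by 4.6 kcal/mol in the median, at least twice as far as a gap (0.4 kcal/mol); how true either level is lies outside these numbers.

Here the gap moves by 0.7 kcal/mol, which is within the allowance of 0.7 kcal/mol; the order of the two holds, with the propyl member the lower at B3LYP-D3(BJ)/def2-SVP as at B3LYP-D3(BJ)/def2-TZVP.

How often such an estimate holds was counted on some computed cases of the class; for further cases it may hold less often.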